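`N1C(=O)/C(=C/c2ccc(O[CH2:5][C:6](=[O:1])[NH:3][c:2]3sc(C)cn3)cc2)SC1=O`

The part that moves is the link C6-N3, which joins the carbonyl carbon to the amide nitrogen in this molecule: `N1C(=O)/C(=C/c2ccc(O[CH2:5][C:6](=[O:1])[NH:3][c:2]3sc(C)cn3)cc2)SC1=O`. The step is a rotation about the carbon-nitrogen bond in an N-aryl amide. N3 carries H3 and also C2, the ring carbon of a thiazole that sits between the ring nitrogen and the ring sulfur. That thiazole bears a methyl group on the carbon beside its sulfur. C6 carries O1 and the methylene C5. From C5 an ether oxygen leads to a benzene ring, and across that ring a carbon-carbon double bond leads out to a thiazolidinedione ring, which stays far from the axis. Both geometries and energies stem from OrbMol v2, a neural network potential. The drawing leaves three matters open. Which neighbour on N3 keeps company with O1 at each end of the turn? What happens to the nitrogen and to the bonds around the axis on the way over? What does the crossing cost?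

Take the two ends first. The side of O1 is held by C2 before the turn and by H3 after the turn. Before the turn the dihedral angle O1-C6-N3-H3 is about 180°, at the saddle point 86°, after the turn about 5°. Before the turn the torsion O1-C6-N3-C2 is about 0°, at the transition state -53°, after the turn about -165°. C2-N3 turns as well on the way.

Now the bonds and the nitrogen. Before the turn C6-N3 is 1.36 Å, at the transition state 1.45 Å, after the turn 1.39 Å. The angle sum at N3 moves from 360° through about 345° at the saddle to 359°. The potential was fitted to ωB97M-V with def2-TZVPD. C6-O1 goes from 1.21 Å through 1.19 Å at the transition state to 1.20 Å. C6-C5 stands at 1.51 Å at the saddle, against 1.53 Å before the turn and 1.53 Å after the turn.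

Last come the energies. Values are gas-phase electronic energy, counted from the starting minimum. The turn costs a barrier of 14.7 kcal/mol. The barrier comes from a single starting conformer. The end lies 3.5 kcal/mol above the start. From there the molecule faces a return barrier of 11.2 kcal/mol. Just one of the two paths over the top was calculated.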